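In `COC(=O)[C:1]1=[C:8](c2cccnc2)[N:4](C)[C:10](=[O:3])[C:6]1=[O:2]>>COC(=O)[C:1](/[C:8](c1cccnc1)=[N:4]/C)=[C:6]=[O:2].[C-:10]#[O+:3]` two bonds have to break, N4-C10 and C10-C6. C10 departs with O3 as carbon monoxide, and what remains of the ring opens into a chain. Along that chain N4-C8 rises to a double bond, C1-C8 drops to a single bond and C6-C1 rises to a double bond, while in the departing carbon monoxide C10-O3 rises to a triple bond.

Which group is varied, and where does it sit? The 3-pyridyl member starts from `COC(=O)[C:1]1=[C:8](c2cccnc2)[N:4](C)[C:10](=[O:3])[C:6]1=[O:2]`, the trifluoromethyl member from `COC(=O)[C:1]1=[C:8](C(F)(F)F)[N:4](C)[C:10](=[O:3])[C:6]1=O`. The two reactants differ in the group on C8 and in nothing else. Neither breaking bond ends on C8: the atom stands next to N4, one end of N4-C10, while C10-C6 shares C10 with that bond.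

What does the swap on C8 do to the barrier, and does it reach N4-C10, C10-C6 or both? The barrier comes first, with one reaction set beside the other. Unless something else is named, an energy here is an electronic energy at ωB97M-V/def2-TZVP on geometries from B3LYP-D3(BJ)/def2-SVP in the gas phase, and a barrier is counted from the reactant at its lowest located minimum. In the calculation, from the trifluoromethyl member to the 3-pyridyl member the barrier in electronic energy above the reactant at its lowest located minimum at ωB97M-V/def2-TZVP//B3LYP-D3(BJ)/def2-SVP in the gas phase goes up by 1.7 kcal/mol, from 41.1 kcal/mol to 42.8 kcal/mol.

What do the two transition states look like? By bond order is meant the Wiberg bond order in the IAO basis, by charge the IAO charge, at B3LYP-D3(BJ)/def2-SVP. By that yardstick, the transition state is late in both members.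

How does N4-C10, the breaking bond at the atom beside C8, compare between the two? The two members are about the same in the share of its change in bond order that N4-C10 has made and the charge on C6, all at the transition state. The atom N4 itself carries -0.22 e on N4 at the transition state of the 3-pyridyl member, set beside -0.20 e on N4 at the transition state of the trifluoromethyl member.

And C10-C6, on the other side of C10? This bond joins C10 to C6, the carbon that carries O2. The share of its change in bond order that C10-C6 has made at the transition state of the 3-pyridyl member, 72%, is larger than that at the transition state of the trifluoromethyl member, 65%. C10, the atom shared by the two breaking bonds, comes next: the charge on C10 at the transition state of the 3-pyridyl member, 0.18 e, is more negative than that at the transition state of the trifluoromethyl member, 0.22 e.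

Where does the step end, once carbon monoxide and the chain have separated? The reaction energy in electronic energy between the separate, relaxed molecules of the two sides at ωB97M-V/def2-TZVP//B3LYP-D3(BJ)/def2-SVP in the gas phase for the trifluoromethyl member, 24.4 kcal/mol, is lower than that for the 3-pyridyl member, 29.0 kcal/mol.

Does the difference in barrier stay when the energies come from the method of the geometries? The barrier in electronic energy above the reactant at its lowest located minimum at B3LYP-D3(BJ)/def2-SVP in the gas phase for the trifluoromethyl member, 43.3 kcal/mol, is lower than that for the 3-pyridyl member, 45.8 kcal/mol.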